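What stands at the reacting atoms? In the aldehyde `C[CH:6](C)[CH:7]=O`, C6 bears two methyl groups and one hydrogen, and its neighbour C7 is the formyl carbon, with a doubly bonded oxygen and one hydrogen. In the alcohol `C[CH:2](C)O`, C2 bears two methyl groups, a hydroxyl group and the hydrogen H2.

What do these two molecules give? The reaction as drawn is `C[CH:6](C)[CH:7]=O.C[CH:2](C)O>>C[C:2](C)(O)[CH:7]=O.C[CH2:6]C`.

The steps of one class all share one pattern of changing bonds between the same elements; in this step a carbon-carbon bond forms, a carbon-hydrogen bond forms, a carbon-carbon bond breaks and a carbon-hydrogen bond breaks; the members are steps that start from two molecules, taken from a public data set and computed anew. For the class it counts which bonds change and which of them share an atom, nothing else in the molecules; no member has more than 10 non-hydrogen atoms.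

Which bonds change between the named atoms? In the aldehyde, C6-C7 breaks, and this parts the formyl carbon C7 from C6. In the alcohol, C2-H2 breaks. H2 and C6 are joined as H2-C6 forms, and C2 and C7 are joined as C2-C7 forms. At the saddle point the reacting atoms C2, H2, C6 and C7 form a ring of four atoms.

What is new in the products? In `C[C:2](C)(O)[CH:7]=O`, the new bond C2-C7 gives C2 the formyl group where H2 stood, next to its hydroxyl group and two methyl groups. In `C[CH2:6]C`, which is propane, the new bond H2-C6 gives C6 a second hydrogen where the formyl group stood.

B3LYP-D3(BJ)/def2-SVP, gas phase, for energies, geometries and harmonic frequencies alike; in this class two molecules meet at the saddle point, and both barriers count from the separated molecules.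

Zero-point energy is what a molecule's vibrations keep at absolute zero; a barrier takes in its change from starting point to saddle point.

With zero-point energy the barrier of this step reads 73.8 kcal/mol, in electronic energy 75.3 kcal/mol: they differ by the correction, -1.5 kcal/mol.

85 steps of the class are counted: their median correction is -1.5 kcal/mol, and four of five run from -2.5 kcal/mol to -0.6 kcal/mol; this step's correction lies inside that range.

With only the electronic barrier of a further step in hand: take off 1.5 kcal/mol, keep 1.0 kcal/mol as margin; at least four of five counted steps lay inside.

On this step the rule predicts 73.8 kcal/mol, the calculation finds 73.8 kcal/mol, 0.0 kcal/mol away, inside the margin.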